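`[CH2:9]=[CH:8][CH:4]=[O:2].C1CO[CH:7]=[CH:1]C1>>C1CO[C@H:7]2[CH2:9][CH:8]=[CH:4][O:2][C@H:1]2C1`

`FC(F)(F)[C:4]([CH:8]=[CH2:9])=[O:2].C1CO[CH:7]=[CH:1]C1>>FC(F)(F)[C:4]1=[CH:8][CH2:9][C@H:7]2OCCC[C@H:1]2[O:2]1`

Read from left to right, both reactions drawn here are of one class: each is a hetero-Diels-Alder reaction of a heterodiene with an alkene.

The formyl member and the trifluoroacetyl member use the same alkene, a six-membered cyclic enol ether in which C7 of the C7-C1 double bond carries the ring oxygen. Both also use the same four-atom heterodiene chain, running from O2 through C4 and C8 to C9, with a terminal methylene at C9. Two bonds form in each reaction: C9-C7 and O2-C1. No bond is lost entirely in the drawing. C4-O2, C9-C8 and C7-C1 each drop to a single bond, and C8-C4 rises to a double bond. The one change lies in the group on C8, which is formyl in the formyl member and trifluoroacetyl in the trifluoroacetyl member. C4 belongs to that group and bears a hydrogen in the formyl member and a trifluoromethyl group in the trifluoroacetyl member. That position is on a reacting atom: C4 forms no new bond, and it stands next to O2, which does. Each product has two six-membered rings fused at C7 and C1: the ring of the enol ether and a new ring of O2, C4, C8, C9, C7 and C1. In the trifluoroacetyl member, the trifluoromethyl group stays on C4 of the new ring.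

For either member a barrier is the height above the separated molecules; no lower barrier is named where the two lie within 1.0 kcal/mol; no structure is optimised anew for the other kind of energy: geometries and harmonic frequencies are those of B3LYP-D3(BJ)/def2-SVP; the level B3LYP-D3(BJ)/def2-SVP and the gas phase apply to every barrier here; the zero-point-corrected energy is the electronic energy plus the zero-point energy of the harmonic vibrations. In electronic energy one finds a barrier of 22.3 kcal/mol for the formyl member and of 16.4 kcal/mol for the trifluoroacetyl member: the two lie 5.9 kcal/mol apart, and the trifluoroacetyl member has the lower barrier. In the zero-point-corrected energy, the formyl member has a barrier of 24.1 kcal/mol and the trifluoroacetyl member one of 17.8 kcal/mol; the gap is 6.3 kcal/mol, and the lower barrier is the trifluoroacetyl member's. The barriers move by +1.8 kcal/mol for the formyl member and by +1.4 kcal/mol for the trifluoroacetyl member between electronic energy and the zero-point-corrected energy; with its sign, as the trifluoroacetyl member's barrier less the formyl member's, the gap reads -5.9 kcal/mol and then -6.3 kcal/mol: a move of 0.4 kcal/mol. Over 110 counted pairs, made of 138 reactions of this class, a single barrier moves by a median of 1.7 kcal/mol, the gap of a pair by a median of 0.2 kcal/mol, signs left aside; eight of ten gaps stay within 0.2 kcal/mol; 65 of the pairs have a gap that is called in electronic energy: in the zero-point-corrected energy the order is kept in 64 of these, turned round in none and too close to call in 1; this pair is one of those counted. Should a further pair of this class come up, carry the gap over from electronic energy to the zero-point-corrected energy unchanged and allow 0.2 kcal/mol, which covers eight cases of ten; a single barrier is another matter: its median move, 1.7 kcal/mol, is at least twice the gap's, 0.2 kcal/mol; the 0.2 kcal/mol comes from the spread of the gaps' moves and says nothing of the error of the harmonic treatment. The gap of this pair moves by 0.4 kcal/mol, which lies beyond the 0.2 kcal/mol that covers eight cases of ten; the trifluoroacetyl member has the lower barrier in electronic energy and in the zero-point-corrected energy alike: the order holds.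

How often such an estimate holds was counted on some computed cases of the class; for further cases it may hold less often.

The electronic barriers are better taken from ωB97M-V/def2-TZVP, which on the same geometries gives 29.4 kcal/mol for the formyl member and 23.6 kcal/mol for the trifluoroacetyl member.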